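`C[C:4](=[O:6])[O:2][C@@H:1](C#N)[CH2:8]C(F)(F)F>>C[C:4]([OH:6])=[O:2].N#C/[CH:1]=[CH:8]\C(F)(F)F`

`C[CH2:8][C@H:1](C#N)[O:2][C:4](C)=[O:6]>>C/[CH:8]=[CH:1]\C#N.C[C:4](=[O:2])[OH:6]`

The pair shown is made of two reactions of a single class: each time, from left to right as drawn, an ester pyrolysis (syn elimination of an acid from a carboxylic or carbonic ester).

One group is changed between the two structures: the trifluoromethyl member carries a trifluoromethyl group where the methyl member carries a methyl group. On the left-hand side of each reaction stands a single molecule, an ester of acetic acid. Its oxygen O2 is bonded to the carbonyl carbon C4, which is double-bonded to O6. O2 is also bonded to C1, which bears a cyano group and is bonded to C8, and C8 holds the hydrogen H8. On the right-hand side of each reaction stand two molecules: acetic acid and an alkene with its cyano group on C1. The bond changes are the same for both members. H8-C8 breaks, C1-O2 breaks, and the new bond H8-O6 forms. C8-C1 rises to a double bond, the one in the alkene. O2-C4 rises to a double bond and C4-O6 drops to a single bond. The changed group stands directly on C8, an atom whose bonds change: on the left-hand side on the carbon that holds H8, on the right-hand side at one end of the alkene double bond.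

Lower means further towards the negative; at 1.0 kcal/mol or less apart, two reaction energies are too close to call; structures are not part of the comparison: reactants and products are those of B3LYP-D3(BJ)/def2-SVP, and so are the harmonic frequencies; neither the level nor the medium changes: each number is a reaction energy at B3LYP-D3(BJ)/def2-SVP in the gas phase; one definition serves both members: right-hand side less left-hand side, taken between the separate, relaxed molecules of the two sides; zero-point correction means adding, for each molecule, the energy that its harmonic vibrations keep at absolute zero.

The trifluoromethyl member's reaction energy in electronic energy amounts to 19.8 kcal/mol, the methyl member's to 12.3 kcal/mol; the methyl member's reaction energy is the lower of the two, by 7.5 kcal/mol.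

For the reaction energy in the zero-point-corrected energy the calculation returns 17.4 kcal/mol for the trifluoromethyl member and 9.6 kcal/mol for the methyl member: a difference of 7.8 kcal/mol, and the methyl member lies lower.

The methyl member's reaction energy less the trifluoromethyl member's equals the energy of an exchange on paper, in which the methyl member's reaction runs forwards and the trifluoromethyl member's backwards.

The trifluoromethyl member's reaction energy shifts by -2.4 kcal/mol between electronic energy and the zero-point-corrected energy; the methyl member's shifts by -2.7 kcal/mol; with its sign, the difference is -7.5 kcal/mol before and -7.8 kcal/mol after the change, 0.3 kcal/mol apart.

In this class, where 204 pairs of 220 reactions are counted, by size, reaction energies shift by 2.9 kcal/mol in the median and differences change by 0.2 kcal/mol; eight in ten differences change by no more than 0.4 kcal/mol; ranking is possible in electronic energy for 128 pairs: in the zero-point-corrected energy the ranking comes out the same in 124, opposite in none, too close to call in 4; this pair was itself counted for the class.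

In the case of one more pair from this class, the difference in electronic energy serves as the estimate in the zero-point-corrected energy, to within 0.4 kcal/mol eight times out of ten; the ranking is kept in 124 of 128 ranked pairs; one reaction energy alone shifts by 2.9 kcal/mol in the median, at least double the 0.2 kcal/mol of a difference; whether the harmonic treatment is right in itself, these counts do not say.

In this pair the difference changes by 0.3 kcal/mol, within the rule's 0.4 kcal/mol; the ranking is the same both times: the methyl member lies lower in electronic energy and in the zero-point-corrected energy.

How often such an estimate holds was counted on some computed cases of the class; for further cases it may hold less often.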